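Question: what number is the barrier of this step, and what becomes of that number when the level of theory and the medium are changed?

On the left stands `[O-:1][O+:7]=[C:4](C(F)F)C(F)F`. Its C4 carries two difluoromethyl groups and a double bond to O7; O7 bears the formal positive charge and is joined to O1, which bears the formal negative charge. The partner is `[OH:3]CC1CC1`, in which O3 carries H3 and a methylene group, and that methylene group stands on a three-membered carbon ring. The whole step is drawn as `FC(F)[C:4](C(F)F)=[O+:7][O-:1].C1CC1C[OH:3]>>FC(F)[C:4](C(F)F)([O:7][OH:1])[O:3]CC1CC1`. Reading the two sides against each other, C4-O3 forms, O1-H3 forms and O3-H3 breaks, while C4-O7 drops to a single bond. H3 thus moves from O3 to O1, and C4 ends up bonded to both O3 and O7. The step drawn here, read from left to right, is an addition of the O-H bond of a single water or alcohol molecule across a carbonyl oxide, computed in the gas phase.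

How high is the saddle point between the two ends of this path? What value does it take when other levels are applied to the same structures? How does it respond to a continuum solvent? And what energy separates the two ends?

For the numbers that follow, here the level is ωB97M-V/def2-TZVP//B3LYP-D3(BJ)/def2-SVP in the gas phase, energies are told in electronic energy and a barrier is measured from the complex of the two partners, save where something else is named. The calculation assigns the step a barrier of 1.8 kcal/mol at ωB97M-V/def2-TZVP//B3LYP-D3(BJ)/def2-SVP in the gas phase, in electronic energy, above the complex of the two partners.

Now the level is varied, and the geometries stay as they are. Keeping the structures of the saddle point and of the minima on both sides as B3LYP-D3(BJ)/def2-SVP gave them, the barrier in electronic energy above the complex of the two partners in the gas phase is 2.0 kcal/mol at B3LYP-D3(BJ)/def2-SVP, 2.4 kcal/mol at B3LYP/6-31G(d), 3.5 kcal/mol at B3LYP-D3(BJ)/def2-TZVP and 1.8 kcal/mol at ωB97M-V/def2-TZVP.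

Two of these values are set against the level that produced the geometries. From B3LYP-D3(BJ)/def2-SVP to B3LYP/6-31G(d)//B3LYP-D3(BJ)/def2-SVP the barrier, counted from the complex of the two partners, moves by 0.4 kcal/mol: the two values count as about the same; both barriers are in electronic energy in the gas phase. From B3LYP-D3(BJ)/def2-SVP to B3LYP-D3(BJ)/def2-TZVP//B3LYP-D3(BJ)/def2-SVP the barrier, counted from the complex of the two partners, rises by 1.5 kcal/mol; both barriers are in electronic energy in the gas phase.

The medium comes last, with two continuum models for each of two solvents. One solvent opens the comparison. The barrier, counted from the complex of the two partners, moves by 0.7 kcal/mol on the way from the gas phase into a conductor-like polarizable continuum model of acetonitrile, at B3LYP-D3(BJ)/def2-SVP, in electronic energy: the two values count as about the same. The barrier, counted from the complex of the two partners, moves by 0.6 kcal/mol on the way from the gas phase into the SMD (solvation model based on density) continuum model of acetonitrile, at B3LYP-D3(BJ)/def2-SVP, in electronic energy: the two values count as about the same. The second solvent comes next, again with two models. The barrier, counted from the complex of the two partners, moves by 0.4 kcal/mol on the way from the gas phase into a conductor-like polarizable continuum model of toluene, at B3LYP-D3(BJ)/def2-SVP, in electronic energy: the two values count as about the same. The barrier, counted from the complex of the two partners, moves by 0.4 kcal/mol on the way from the gas phase into the SMD (solvation model based on density) continuum model of toluene, at B3LYP-D3(BJ)/def2-SVP, in electronic energy: the two values count as about the same.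

The step ends at `OOC(OCC1CC1)(C(F)F)C(F)F`, the single product as drawn. The path has a -42.2 kcal/mol reaction energy at B3LYP-D3(BJ)/def2-SVP in the gas phase, in electronic energy, between the minima at the two ends of the path. It also has a -46.2 kcal/mol reaction energy at ωB97M-V/def2-TZVP//B3LYP-D3(BJ)/def2-SVP in the gas phase, in electronic energy, between the minima at the two ends of the path.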